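`Cl[C:7]#[N+:6][O-:8].C[C:2](C)=[N:5]C(F)(F)F>>C[C:2]1(C)[O:8][N:6]=[C:7](Cl)[N:5]1C(F)(F)F`

`Cl[C:7]#[N+:6][O-:8].C[C:2](C)=[N:5]CC#N>>C[C:2]1(C)[O:8][N:6]=[C:7](Cl)[N:5]1CC#N`

The two reactions drawn here belong to one class: read from left to right, each is a 1,3-dipolar cycloaddition of a nitrile oxide to an imine.

The single change between the two structures lies on N5, which bears a trifluoromethyl group in the trifluoromethyl member and a cyanomethyl group in the cyanomethyl member; every other atom is drawn alike. That group is attached through its own carbon, which carries three fluorines in the one case and, in the other, two hydrogens and a cyano group. In both members the nitrile oxide is the same molecule: a chain of C7, N6 and O8, with chlorine on C7, a triple bond C7-N6, a formal positive charge on N6 and a formal negative charge on O8. The imine has a double bond N5-C2, and C2 carries two methyl groups. Two bonds form, C7-N5 and O8-C2, and the drawing marks none as broken outright. N5-C2 drops to a single bond, and C7-N6 drops to a double bond. N5 is a reacting atom: the varied group stands directly on an atom that gains a bond. Each product is a ring of five atoms, running C2, O8, N6, C7, N5, with a double bond C7-N6, chlorine on C7, two methyl groups on C2 and the varied group on N5; the formal charges are gone.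

Both levels are asked on one set of geometries, optimised at B3LYP-D3(BJ)/def2-SVP; two barriers that lie 1.0 kcal/mol or less apart count as too close to call; either member's barrier starts from the separated molecules; the barriers are told in electronic energy, in the gas phase.

At B3LYP-D3(BJ)/def2-SVP the barrier is 3.3 kcal/mol for the trifluoromethyl member and 2.2 kcal/mol for the cyanomethyl member; the gap is 1.1 kcal/mol, and the lower barrier is the cyanomethyl member's.

The trifluoromethyl member comes to a barrier of 7.0 kcal/mol at B3LYP-D3(BJ)/def2-TZVP, the cyanomethyl member to one of 5.8 kcal/mol; the gap is 1.2 kcal/mol, and the lower barrier is the cyanomethyl member's.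

From B3LYP-D3(BJ)/def2-SVP to B3LYP-D3(BJ)/def2-TZVP the trifluoromethyl member's barrier moves by +3.7 kcal/mol and the cyanomethyl member's by +3.6 kcal/mol: the gap (the cyanomethyl member's barrier less the trifluoromethyl member's) goes from -1.1 kcal/mol to -1.2 kcal/mol and so moves by 0.1 kcal/mol.

Across 70 counted pairs of 61 reactions in this class, by size, the median move is 3.1 kcal/mol for a barrier and 0.6 kcal/mol for a gap, and eight gaps of ten move by 1.1 kcal/mol or less; of the 59 pairs whose gap is called at B3LYP-D3(BJ)/def2-SVP, the order is kept at B3LYP-D3(BJ)/def2-TZVP by 51, turned round by none and too close to call for 8; this pair is one of those counted.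

As for a further pair of this class, the gap at B3LYP-D3(BJ)/def2-TZVP is estimated as the gap at B3LYP-D3(BJ)/def2-SVP, plus or minus 1.1 kcal/mol in eight cases of ten; a single barrier is another matter: its median move, 3.1 kcal/mol, is at least twice the gap's, 0.6 kcal/mol; these numbers leave aside how near either level comes to the truth.

Worked on this pair: a move of 0.1 kcal/mol, within the 1.1 kcal/mol that eight of ten keep; the pair's order holds: the cyanomethyl member has the lower barrier at B3LYP-D3(BJ)/def2-SVP and at B3LYP-D3(BJ)/def2-TZVP.

How often such an estimate holds was counted on some computed cases of the class; for further cases it may hold less often.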